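Student: Which bonds have to be made and broken in this step, `C[C:9]([CH3:1])=[C:7](C)[N-:6][N+:4]#[C:10]C(F)(F)F>>C[C:9](=[CH2:1])/[C:7](C)=[N:6]\[N:4]=[CH:10]\C(F)(F)F`?

Tutor: The bond H1-C10 has to be made, and the bond H1-C1 has to be broken. As drawn, from left to right, this step is a [1,6] shift of hydrogen from a methyl group, cis to the dipole on the far carbon of the vinyl group, to the nitrile carbon of an N-vinyl nitrile imine, giving an azine. This shift is one of two rival steps of this nitrile imine, and this calculation does not show it to beat the other, ring closure to a 4H-pyrazole.

Start on the left with the nitrile imine. Its chain runs from C10, which carries a trifluoromethyl group and no hydrogen, through a triple bond to N4, which bears the positive charge, and on to N6, which bears the negative charge. N6 is attached to C7, a carbon with one methyl group. C7 is double-bonded to C9, and C9 holds two methyl groups; the one labelled C1 contains H1.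

On the right stands the azine, a neutral molecule with no formal charges. H1 passes from C1 to C10, leaving C1 as a methylene end with two hydrogens. C10 now carries the former H1 beside its trifluoromethyl group, and a double bond joins it to N4. C1-C9 rises to a double bond, C9-C7 drops to a single bond, and C7-N6 rises to a double bond.

One set of geometries, optimised at B3LYP-D3(BJ)/def2-SVP, serves both levels; electronic energies in the gas phase are used throughout; by reaction energy is meant the difference between the reactant and the product, each at its lowest located minimum. This step's reaction energy reads -21.7 kcal/mol at B3LYP-D3(BJ)/def2-SVP and -29.4 kcal/mol at ωB97M-V/def2-TZVP: the reaction energy shifts by -7.7 kcal/mol. Over 99 counted steps of this class, shifts run from -8.6 kcal/mol to -5.9 kcal/mol in eight cases of ten, with a median of -7.2 kcal/mol; this step is among those counted and lies inside that span. With a further step of this class in hand, take 7.2 kcal/mol off the value at B3LYP-D3(BJ)/def2-SVP, and the result estimates that step's reaction energy at ωB97M-V/def2-TZVP, usually to within 1.4 kcal/mol (how far that span reaches from its median); the margin is on the shift between the two levels alone, not on how accurate either level is. Worked on this step, -21.7 kcal/mol less 7.2 kcal/mol makes -28.9 kcal/mol, against -29.4 kcal/mol at ωB97M-V/def2-TZVP, a gap of 0.5 kcal/mol, inside the margin; the rule aside, 7.7 kcal/mol separates the value at B3LYP-D3(BJ)/def2-SVP from the value at ωB97M-V/def2-TZVP.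

How often such an estimate holds was counted on some computed cases of the class; for further cases it may hold less often.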